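A: We stand at the reactant end of the path, and the reaction as drawn is `CC(C)[C:8]1=[CH:5][CH2:4][N:7]=[N:9][C@H:6]1C>>CC(C)/[C:8]([CH:5]=[CH2:4])=[CH:6]/C.[N:7]#[N:9]`.

B: Name the class for me.

A: As drawn, from left to right, this step is a retro-Diels-Alder loss of dinitrogen from a 3,6-dihydropyridazine to a diene.

B: What does the ring hold at this end?

A: The ring of `CC(C)[C:8]1=[CH:5][CH2:4][N:7]=[N:9][C@H:6]1C` has six members, four carbons and two nitrogens. C8 and C5 share a double bond, and C8 carries the isopropyl group. C4 is a methylene. N7 and N9 share a double bond. C6 carries a methyl group and a hydrogen, and it is the stereocentre.

B: Which bonds have to go?

A: Two bonds break, C4-N7 and C6-N9. The nitrogens leave as `[N:7]#[N:9]`, where the drawn double bond between N7 and N9 is a triple bond. In the carbon chain that stays, C4-C5 rises to a double bond, C8-C6 rises to a double bond, and C5-C8 drops to a single bond. That chain is the diene `C=C/C(=C\C)C(C)C`.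

B: Does any pair of atoms become joined that was apart in the ring?

A: None does. C4 and C5, C8 and C6, N7 and N9 are all neighbours in the ring already, so the change lies in the bonds between neighbours and in the two that break.

B: The two ends of the ring differ, though. One breaking bond sits at a methylene, the other at a carbon with a methyl group. Do the two carbon-nitrogen bonds break together or one after the other? Where on the path does the transition state lie? And how high is the barrier?

A: Let us walk it. Energies are given in electronic energy at B3LYP-D3(BJ)/def2-SVP in the gas phase, unless something else is named, and a barrier is counted from the minimum at the reactant end of the path. Charges are IAO charges and bond orders are Wiberg bond orders in the IAO basis.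

B: Look at the two carbon-nitrogen bonds in the ring. Where do they stand at the opening of the stretch?

A: At 1% of the stretch of the path in which the bonds change the electronic energy at B3LYP-D3(BJ)/def2-SVP in the gas phase is 3.6 kcal/mol above the minimum at the reactant end of the path, with C4-N7 at 1.55 Å (bond order 0.91), C6-N9 at 1.57 Å (0.89).

B: Stay with those two bonds and with the energy, and go on along the stretch.

A: At 31% of that stretch the energy is 13.1 kcal/mol, with C4-N7 at 1.89 Å (bond order 0.55), C6-N9 at 1.85 Å (0.56). The point at 31% of that stretch is not the path's end: its energy stands 43.7 kcal/mol above the minimum at the product end of the path. The step has a reaction energy in electronic energy between the minima at the two ends of the path at B3LYP-D3(BJ)/def2-SVP in the gas phase that comes to -30.6 kcal/mol.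

B: Where on the stretch does the transition state lie?

A: The transition state lies at 31% of the stretch of the path in which the bonds change.

B: How does that place read in terms of the bonds?

A: Judged by how far the bond changes have come, the transition state is central.

B: And the two ends of the ring, the methylene and the carbon with the methyl group?

A: At the transition state, C4-N7 and C6-N9 are about equally far along. Over the whole stretch, along the path C4-N7 and C6-N9 change together.

B: Does the profile show any intermediate stop?

A: The path has a single stage.

B: Then give me the height of the climb.

A: The climb comes out as a barrier in electronic energy above the minimum at the reactant end of the path at B3LYP-D3(BJ)/def2-SVP in the gas phase that comes to 13.1 kcal/mol. Beside it stands a barrier in electronic energy above the minimum at the reactant end of the path at ωB97M-V/def2-TZVP//B3LYP-D3(BJ)/def2-SVP in the gas phase that comes to 17.0 kcal/mol.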